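Take only what is drawn. The furan `CC(=O)N[c:4]1o[cH:9][cH:3][cH:5]1` carries an acetamido group on C4, and C9 is the other ring carbon bonded to the ring oxygen. The two aldehydes are `c1coc(C[CH:8]=[O:6])c1` and `COC(=O)OC[CH:8]=[O:6]`. In each, C8 and O6 are the carbonyl atoms and C8 bears a methylene. Only the group on that methylene differs: 2-furyl in one member, methoxycarbonyloxy in the other. The change therefore sits one carbon away from C8, an atom that gains a bond. The step as drawn for the 2-furyl member is `CC(=O)N[c:4]1o[cH:9][cH:3][cH:5]1.c1coc(C[CH:8]=[O:6])c1>>CC(=O)N[C@@:4]12O[C@@H:9]([CH:3]=[CH:5]1)[C@H:8](Cc1ccco1)[O:6]2`. C9-C8 and C4-O6 form, C8-O6 drops to a single bond and C3-C5 rises to a double bond.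

What should such a remote change do? The forecaster judged that the furan would be the electron-rich partner in both members. It reasoned that a furylmethyl group would act much like a plain alkyl group on the carbonyl. It reasoned that the carbonate oxygen would withdraw electrons and make C8 more electrophilic. The forecaster argued that the carbonyl acceptor orbital would fall and that the match with the furan should improve. It thought that the carbonate oxygens could accept a favourable electrostatic contact from the amide hydrogen. The forecaster expected the methoxycarbonyloxy member to have the lower barrier, and it guessed a size for the gap.

The setting, unless another is named: electronic energy, ωB97M-V/def2-TZVP//B3LYP-D3(BJ)/def2-SVP, the gas phase, with a barrier measured from the separated molecules. On the direction of the change, the blind forecast that the methoxycarbonyloxy member would have the lower barrier holds: the barrier in electronic energy above the separated molecules at ωB97M-V/def2-TZVP//B3LYP-D3(BJ)/def2-SVP in the gas phase for the methoxycarbonyloxy member, 14.6 kcal/mol, is lower than that for the 2-furyl member, 16.5 kcal/mol. The blind forecast of 2.0 kcal/mol for the gap by which the methoxycarbonyloxy member would lie below the other, both barriers taken in electronic energy above the separated molecules at ωB97M-V/def2-TZVP//B3LYP-D3(BJ)/def2-SVP in the gas phase, came out 0.1 kcal/mol too large, which counts as a hit.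

How far apart do the two members stand in the calculation? The barrier in electronic energy above the separated molecules at ωB97M-V/def2-TZVP//B3LYP-D3(BJ)/def2-SVP in the gas phase of the methoxycarbonyloxy member lies 1.9 kcal/mol below that of the 2-furyl member. What does the geometry's own level give for the same pair? The barrier in electronic energy above the separated molecules at B3LYP-D3(BJ)/def2-SVP in the gas phase for the 2-furyl member, 15.1 kcal/mol, is higher than that for the methoxycarbonyloxy member, 9.2 kcal/mol.

Next, how is each transition state built? In each, the reacting atoms form a ring of six atoms, exo. The charges are IAO charges and the bond orders are of Wiberg's kind, in the IAO basis, at B3LYP-D3(BJ)/def2-SVP. The varied group stands one carbon away from C8. The bond to ask about is C9-C8. C9-C8 is further along than C4-O6 at the transition state of the 2-furyl member, and at the transition state of the methoxycarbonyloxy member, C9-C8 is further along than C4-O6. How evenly do the two forming bonds change? The synchronicity at the transition state of the methoxycarbonyloxy member, 0.50, is smaller than that at the transition state of the 2-furyl member, 0.63. The two members are about the same in the mean share of their change in bond order that the two forming bonds have made, the charge on C9 and the charge on C4, all at the transition state. Where on the path does the saddle point stand? The transition state is central in both members.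

Where does the step end? The reaction energy in electronic energy between the separate, relaxed molecules of the two sides at ωB97M-V/def2-TZVP//B3LYP-D3(BJ)/def2-SVP in the gas phase for the 2-furyl member, -4.3 kcal/mol, and that for the methoxycarbonyloxy member, -5.3 kcal/mol, are about the same.

What of the charges on the carbonyl atoms at the saddle point? For the carbon, the charge on C8 at the transition state of the methoxycarbonyloxy member, 0.12 e, is more negative than that at the transition state of the 2-furyl member, 0.15 e. For the oxygen, the charge on O6 at the transition state of the 2-furyl member, -0.55 e, is more positive than that at the transition state of the methoxycarbonyloxy member, -0.60 e.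

Does the barrier go along with the charge on O6 in this pair?

In this pair the lower barrier in electronic energy above the separated molecules at ωB97M-V/def2-TZVP//B3LYP-D3(BJ)/def2-SVP in the gas phase goes with the more negative charge on O6 at the transition state.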